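`CCC[C:1]1=[CH:10][CH2:6][S:3](=O)(=O)[CH2:4][CH:9]=[C:7]1C`

The bonds C6-S3 and C4-S3 have to break in `CCC[C:1]1=[CH:10][CH2:6][S:3](=O)(=O)[CH2:4][CH:9]=[C:7]1C>>CCC/[C:1]([CH:10]=[CH2:6])=[C:7](\C)[CH:9]=[CH2:4].O=[S:3]=O`: how high is the barrier of this step, and what can be allowed for on a next step of its class?

As drawn, from left to right, this step is a cheletropic loss of sulfur dioxide from a 2,7-dihydrothiepine 1,1-dioxide to a hexa-1,3,5-triene whose middle double bond is cis along the chain. In the triene that forms, the chain runs cis through the middle double bond, so the two other groups on that bond, one of them a methyl group, stand cis to each other; whether the bond is labelled E or Z depends only on the priority ranks of its groups.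

The reactant is a seven-membered ring of six carbon atoms and S3, and S3 carries two oxygen atoms. From S3 the ring runs through the methylene carbon C6, then C10, C1, C7, C9 and the methylene carbon C4, back to S3. C10-C1 and C7-C9 are drawn as double bonds, with a single bond C1-C7 joining them. C1 bears a propyl group, C7 a methyl group, and C10 and C9 one hydrogen each.

When C6-S3 and C4-S3 break, S3 departs with its two oxygen atoms as sulfur dioxide and the ring opens. C10-C1 and C7-C9 each drop to a single bond. C1-C7 rises to a double bond, and C6-C10 and C9-C4 each rise to a double bond, which makes C6 and C4 the methylene ends of two vinyl groups, one on C1 and one on C7.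

Counted from the reactant at its lowest located minimum: electronic energies, gas phase, geometries from B3LYP-D3(BJ)/def2-SVP throughout. At B3LYP/def2-SVP this step's barrier is 21.3 kcal/mol, at B3LYP-D3(BJ)/def2-SVP 24.1 kcal/mol: a move by +2.8 kcal/mol. In its class 137 steps are computed alike, median move +1.6 kcal/mol; eight of ten of those steps lie between +0.9 kcal/mol and +1.8 kcal/mol: this step lies over the upper end of that span. For a next step of this class computed alike, add the class's median to its barrier at B3LYP/def2-SVP and allow 0.7 kcal/mol either way for the barrier at B3LYP-D3(BJ)/def2-SVP: eight of ten or more of the steps counted came within the allowance. Before anything is added, this step's two barriers stand 2.8 kcal/mol apart; with the median added the sum reads 22.9 kcal/mol and misses by 1.2 kcal/mol: outside the allowance. The 137 steps counted include this step. With the geometries unchanged, a better level, ωB97M-V/def2-TZVP, gives this step a barrier of 40.8 kcal/mol.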